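`C[C:4](=[O:3])[N:9](c1ccoc1)[Si:2](C)(C)C`

Three groups sit on N9 in `C[C:4](=[O:3])[N:9](c1ccoc1)[Si:2](C)(C)C>>C/[C:4]([O:3][Si:2](C)(C)C)=[N:9]\c1ccoc1`: a trimethylsilyl group through Si2, an acetyl group through C4, and a furan ring through one of its carbons. The step drawn here, read from left to right, is a 1,3-shift of a silyl group from nitrogen to oxygen. The reactant is an amide with silicon on its nitrogen: C4 carries a methyl group, a double bond to O3 and a single bond to N9, and N9 bears no hydrogen. Si2 carries three methyl groups, and its fourth bond runs to N9. The furan ring has five atoms, four carbons and one oxygen. The ring carbon bonded to N9 has no bond to the ring oxygen. The product is a silyl imidate, in which O3 links C4 to silicon and N9 has two neighbours, C4 and the furan ring. On the product side Si2-O3 is a new bond, and Si2-N9 is gone. C4-O3 drops to a single bond, and N9-C4 rises to a double bond. As drawn, the furan ring and the methyl group on C4 stand on the same side of N9-C4. One set of geometries, optimised at B3LYP-D3(BJ)/def2-SVP, serves both levels; each reaction energy is taken between the reactant and the product, each at its lowest located minimum; the energies are electronic, in the gas phase. At B3LYP-D3(BJ)/def2-SVP this step's reaction energy is 3.0 kcal/mol; at ωB97M-V/def2-TZVP it is 2.0 kcal/mol; the shift is -1.0 kcal/mol. Among the 198 steps counted for this class, the shift has a median of -1.7 kcal/mol, eight of ten from -2.9 kcal/mol to -1.3 kcal/mol; among those counted, this step lies over that span. On a further step of the class, the class's rule gives that step's reaction energy at ωB97M-V/def2-TZVP as the one at B3LYP-D3(BJ)/def2-SVP less 1.7 kcal/mol, usually to within 1.2 kcal/mol, that span's farthest reach from its median; the margin is on the shift between the two levels alone, not on how accurate either level is. For this step the rule yields 3.0 kcal/mol less 1.7 kcal/mol, that is 1.3 kcal/mol, where ωB97M-V/def2-TZVP gives 2.0 kcal/mol, 0.7 kcal/mol away, inside the margin; a step beyond the span's end nearer the median can still lie inside the margin, which is the span's longer side.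

How often such an estimate holds was counted on some computed cases of the class; for further cases it may hold less often.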